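`C[N:2](CO)[O:4][CH:3](C)C`

Start at the reacting atoms: N2 carries a methyl group and a hydroxymethyl group, C3 carries two methyl groups and one hydrogen, and O4 sits between them with a single bond to each: `C[N:2](CO)[O:4][CH:3](C)C>>C[N+:2](CO)([O-:4])[CH:3](C)C`. The bonds that change in this step: a carbon-nitrogen bond forms and a carbon-oxygen bond breaks; the members of its class, steps that start from one molecule, drawn from two public data sets and recomputed here, share this pattern. For the class it counts which bonds change and which of them share an atom, nothing else in the molecule; no member has more than 10 non-hydrogen atoms.

The reactant is a neutral open chain, an ether of a hydroxylamine, with the isopropyl group reaching nitrogen through oxygen alone. C3 is the central carbon of that isopropyl group, a secondary carbon, and it is the only carbon in a changing bond. N2 has three single bonds and no formal charge, O4 two single bonds and no formal charge. Both changing bonds meet at C3, and N2 and O4 are bonded to each other, so the isopropyl group shifts its point of attachment by one atom: C3-O4 breaks, C3-N2 forms. Reactant and product are isomers, and neither side has a ring. New in the product is the C3-N2 bond: N2 now bears four single bonds and a formal positive charge, and O4, left bonded to N2 alone, bears a formal negative charge.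

Barriers from the minimum at the reactant end of the path, in electronic energy, in the gas phase, on geometries optimised at B3LYP-D3(BJ)/def2-SVP. At B3LYP-D3(BJ)/def2-SVP this step's barrier is 70.8 kcal/mol, at ωB97M-V/def2-TZVP 71.2 kcal/mol: a move by +0.4 kcal/mol. For that change the class's median is -0.6 kcal/mol over 120 steps computed alike; eight of ten lie between -2.1 kcal/mol and +3.6 kcal/mol; this step lies inside that span. Here the allowance outweighs the class's median move, -0.6 kcal/mol; for a next step of this class computed alike, add the class's median to its barrier at B3LYP-D3(BJ)/def2-SVP and allow 4.2 kcal/mol either way for the barrier at ωB97M-V/def2-TZVP: it held in eight of ten or more of these steps. With nothing added this step's barrier at B3LYP-D3(BJ)/def2-SVP lies 0.4 kcal/mol from the one at ωB97M-V/def2-TZVP; the class's median brings it to 70.2 kcal/mol, which is 1.0 kcal/mol off: within the allowance; on this step the median added makes the miss larger, not smaller. This step is one of the 120 steps counted.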